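Notes on one pair. Hydrogen member: `[CH:2]#[N+:6][O-:8].C[C:1](C)=[CH2:9]>>C[C:1]1(C)[O:8][N:6]=[CH:2][CH2:9]1`. Bromo member: `Br[C:2]#[N+:6][O-:8].C[C:1](C)=[CH2:9]>>C[C:1]1(C)[O:8][N:6]=[C:2](Br)[CH2:9]1`. Each of the two reactions drawn here, read from left to right, is a 1,3-dipolar cycloaddition of a nitrile oxide to an alkene.

Same in both: the alkene, with a terminal methylene C9 double-bonded to C1, and C1 carrying two methyl groups. Same too: the three-atom chain of the nitrile oxide, with C2 triple-bonded to a positive N6, and N6 singly bonded to a negative O8. Two bonds form in each reaction, C2-C9 and O8-C1; nothing breaks as drawn. C9-C1 drops to a single bond, and C2-N6 goes from triple to double. The one group that differs sits on C2: a hydrogen in the hydrogen member, a bromine in the bromo member. C2 gains a bond, so the group stands directly on a reacting atom. Each product is a five-membered isoxazoline ring running O8, N6, C2, C9, C1, with the two methyl groups on C1 and the hydrogen or bromine on C2.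

The energies at both levels rest on the geometries optimised at B3LYP-D3(BJ)/def2-SVP; a barrier means, for both members, the height above the separated molecules; which barrier is the lower is said only for gaps over 1.0 kcal/mol; all barriers here are electronic energies in the gas phase. For the hydrogen member the barrier at B3LYP-D3(BJ)/def2-SVP is 9.6 kcal/mol, for the bromo member it is 4.9 kcal/mol: the bromo member has the lower barrier, by 4.7 kcal/mol. At B3LYP-D3(BJ)/def2-TZVP the barrier is 11.7 kcal/mol for the hydrogen member and 6.8 kcal/mol for the bromo member; the bromo member's is the lower by 4.9 kcal/mol. The hydrogen member's barrier moves by +2.1 kcal/mol from B3LYP-D3(BJ)/def2-SVP to B3LYP-D3(BJ)/def2-TZVP, the bromo member's by +1.9 kcal/mol; taken as the bromo member's barrier less the hydrogen member's, the gap is -4.7 kcal/mol at B3LYP-D3(BJ)/def2-SVP and -4.9 kcal/mol at B3LYP-D3(BJ)/def2-TZVP, a move of 0.2 kcal/mol. With 781 pairs of 884 reactions of this class counted, the median size of a barrier's move is 2.8 kcal/mol, that of a gap's move 0.3 kcal/mol; 0.7 kcal/mol or less is the move of eight gaps in ten; 445 of the pairs have a gap that is called at B3LYP-D3(BJ)/def2-SVP: at B3LYP-D3(BJ)/def2-TZVP the order is kept in 378 of these, turned round in none and too close to call in 67; this pair is one of those counted. Should a further pair of this class come up, the gap at B3LYP-D3(BJ)/def2-TZVP is usually found within 0.7 kcal/mol of the gap at B3LYP-D3(BJ)/def2-SVP; against a gap's 0.3 kcal/mol, a barrier's own median move is 2.8 kcal/mol: twice as much or more; these numbers are on the change of level alone, not on how true either level is. The gap of this pair moves by 0.2 kcal/mol, which lies within the 0.7 kcal/mol that covers eight cases of ten; the order of the two holds, with the bromo member the lower at B3LYP-D3(BJ)/def2-SVP as at B3LYP-D3(BJ)/def2-TZVP.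

How often such an estimate holds was counted on some computed cases of the class; for further cases it may hold less often.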